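How high is the barrier for this step, and how much does that number depend on the level of theory?

Let us begin with the reaction as drawn and the bonds it asks for: `COC(=O)C[NH2+:4][BH3-:8].C1CC1[CH:7]=[O:3]>>COC(=O)C[NH:4][BH2:8].C1CC1[CH2:7][OH:3]`. Two bonds form, H4-O3 and H8-C7, and two break, H4-N4 and B8-H8. On the left, N4 carries H4, one further hydrogen, B8 and a methylene group that leads on to the methyl ester. N4 has a formal positive charge and B8 a formal negative one. B8 carries H8 and two further hydrogens. In the other molecule C7 is double-bonded to O3, and it also bears one hydrogen and a three-membered carbon ring. On the right, the former H4 sits on O3 and the former H8 on C7, C7-O3 drops to a single bond, and N4 and B8 stand free of formal charges. The ester group and the three-membered ring are drawn alike on both sides.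

The step drawn here, read from left to right, is a transfer of two hydrogens from an amine borane to a carbonyl group.

So much can be read from the drawing. A height on the energy scale has to come from a calculation. The saddle point and the minima on both sides were optimised at B3LYP-D3(BJ)/def2-SVP, and every other level here is a single point on those structures. That leaves three questions open. How high is the saddle point at the level of the optimisation? What do the other levels give for it? And what do they give for the reaction energy?

The setting, unless another is named: electronic energy, B3LYP-D3(BJ)/def2-SVP, the gas phase, with a barrier measured from the separated molecules. For this saddle point the calculation gives a 3.1 kcal/mol barrier in electronic energy above the separated molecules at B3LYP-D3(BJ)/def2-SVP in the gas phase. Take a change of basis set: that single point delivers a 6.4 kcal/mol barrier in electronic energy above the separated molecules at B3LYP-D3(BJ)/def2-TZVP//B3LYP-D3(BJ)/def2-SVP in the gas phase. A single point that changes both method and basis set delivers an 8.0 kcal/mol barrier in electronic energy above the separated molecules at M06-2X/6-31G(d)//B3LYP-D3(BJ)/def2-SVP in the gas phase. A second of that kind returns a 7.4 kcal/mol barrier in electronic energy above the separated molecules at ωB97X-D/6-311+G(d,p)//B3LYP-D3(BJ)/def2-SVP in the gas phase. The remaining single point changes the method and keeps the basis set, and it returns a 0.2 kcal/mol barrier in electronic energy above the separated molecules at PBE0-D3(BJ)/def2-SVP//B3LYP-D3(BJ)/def2-SVP in the gas phase. Counted from the complex of the two partners, the saddle point carries a 12.6 kcal/mol barrier in electronic energy above the complex of the two partners at PBE0-D3(BJ)/def2-SVP//B3LYP-D3(BJ)/def2-SVP in the gas phase. One caution: in a basis of this size each partner borrows the other's basis functions once the two are close, which lowers the complex and the transition state by a few kcal/mol against the separated molecules (basis-set superposition).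

Now the reaction energies, level by level in the same order. The level of the optimisation has a -16.7 kcal/mol reaction energy in electronic energy between the separate, relaxed molecules of the two sides at B3LYP-D3(BJ)/def2-SVP in the gas phase. The change of basis set brings a -17.6 kcal/mol reaction energy in electronic energy between the separate, relaxed molecules of the two sides at B3LYP-D3(BJ)/def2-TZVP//B3LYP-D3(BJ)/def2-SVP in the gas phase. The two single points that change both method and basis set bring a -16.8 kcal/mol reaction energy in electronic energy between the separate, relaxed molecules of the two sides at M06-2X/6-31G(d)//B3LYP-D3(BJ)/def2-SVP in the gas phase and a -19.5 kcal/mol reaction energy in electronic energy between the separate, relaxed molecules of the two sides at ωB97X-D/6-311+G(d,p)//B3LYP-D3(BJ)/def2-SVP in the gas phase. The single point with the basis set kept brings a -17.5 kcal/mol reaction energy in electronic energy between the separate, relaxed molecules of the two sides at PBE0-D3(BJ)/def2-SVP//B3LYP-D3(BJ)/def2-SVP in the gas phase.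

Now set each barrier against the level of the optimisation, again in the same order. For the change of basis set, from B3LYP-D3(BJ)/def2-SVP to B3LYP-D3(BJ)/def2-TZVP//B3LYP-D3(BJ)/def2-SVP the barrier, counted from the separated molecules, rises by 3.3 kcal/mol; both barriers are in electronic energy in the gas phase. For the next level, from B3LYP-D3(BJ)/def2-SVP to M06-2X/6-31G(d)//B3LYP-D3(BJ)/def2-SVP the barrier, counted from the separated molecules, rises by 4.9 kcal/mol; both barriers are in electronic energy in the gas phase. With the second change of both method and basis set, from B3LYP-D3(BJ)/def2-SVP to ωB97X-D/6-311+G(d,p)//B3LYP-D3(BJ)/def2-SVP the barrier, counted from the separated molecules, rises by 4.3 kcal/mol; both barriers are in electronic energy in the gas phase. And with the basis set kept, from B3LYP-D3(BJ)/def2-SVP to PBE0-D3(BJ)/def2-SVP//B3LYP-D3(BJ)/def2-SVP the barrier, counted from the separated molecules, falls by 2.9 kcal/mol; both barriers are in electronic energy in the gas phase.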